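`c1ccc([N+:3](=[CH2:9])[O-:4])cc1.N#CC[C:8]#[CH:2]>>N#CC[C:8]1=[CH:2][O:4][N:3](c2ccccc2)[CH2:9]1`

`c1ccc([N+:3](=[CH2:9])[O-:4])cc1.FC(F)[C:8]#[CH:2]>>FC(F)[C:8]1=[CH:2][O:4][N:3](c2ccccc2)[CH2:9]1`

The two reactions shown share their class: either one, taken from left to right as drawn, is a 1,3-dipolar cycloaddition of a nitrone to an alkyne.

Both reactions start from the same nitrone, `c1ccc([N+:3](=[CH2:9])[O-:4])cc1`: a methylene end C9 double-bonded to N3, which carries the phenyl ring and O4, with a formal plus charge on N3 and a formal minus charge on O4. Its partner on the left-hand side is a terminal alkyne in each case, with the triple bond C8-C2 and a hydrogen on C2: `N#CC[C:8]#[CH:2]` in the cyanomethyl member, `FC(F)[C:8]#[CH:2]` in the difluoromethyl member. The right-hand side of each reaction is one neutral molecule, `N#CC[C:8]1=[CH:2][O:4][N:3](c2ccccc2)[CH2:9]1` in the cyanomethyl member and `FC(F)[C:8]1=[CH:2][O:4][N:3](c2ccccc2)[CH2:9]1` in the difluoromethyl member, with a five-membered ring of C8, C2, O4, N3 and C9. Two new bonds make that ring: C9-C8 forms and O4-C2 forms. C9-N3 drops to a single bond, and C8-C2 is a double bond on the right-hand side. The formal charges on N3 and O4 are gone. The one group changed is the one on C8. In the cyanomethyl member, C8 bears a methylene carbon that carries the cyano group; in the difluoromethyl member, it bears a carbon with two fluorines and one hydrogen. On both sides of each reaction that group stands directly on C8, an atom whose bonds change.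

Reaction energies are ranked with their signs, the more negative being the lower, and not ranked at 1.0 kcal/mol or less apart; the structures of reactants and products were optimised once, at B3LYP-D3(BJ)/def2-SVP, and both levels use them; for both members the reaction energy is taken between the separate, relaxed molecules of the two sides, right-hand side less left-hand side; what is compared throughout is the electronic reaction energy in the gas phase.

The cyanomethyl member has a reaction energy of -53.6 kcal/mol at M06-2X/def2-TZVP, the difluoromethyl member one of -57.3 kcal/mol: the difluoromethyl member is lower in reaction energy by 3.7 kcal/mol.

For the reaction energy at ωB97M-V/def2-TZVP the calculation returns -55.2 kcal/mol for the cyanomethyl member and -58.9 kcal/mol for the difluoromethyl member: a difference of 3.7 kcal/mol, and the difluoromethyl member lies lower.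

Run the difluoromethyl member's reaction forwards and the cyanomethyl member's backwards, on paper: the energy of that exchange is the difluoromethyl member's reaction energy less the cyanomethyl member's.

The step from M06-2X/def2-TZVP to ωB97M-V/def2-TZVP changes the reaction energy of the cyanomethyl member by -1.6 kcal/mol and that of the difluoromethyl member by -1.6 kcal/mol; the difference is -3.7 kcal/mol both times: unchanged to the tenth.

From 297 reactions of this class 293 pairs were formed and counted: signs aside, the median is 2.7 kcal/mol for a reaction energy's shift and 0.3 kcal/mol for a difference's change, and 0.6 kcal/mol bounds the change in eight pairs out of ten; a lower member can be named at M06-2X/def2-TZVP in 196 pairs: at ωB97M-V/def2-TZVP the same member is lower in 183, the other in none, and the call is too close in 13; that count includes this pair.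

If a further pair from the class is to be judged, the difference at ωB97M-V/def2-TZVP can be put equal to the one at M06-2X/def2-TZVP, a rule that is off by 0.6 kcal/mol or less eight times out of ten; the ranking is kept in 183 of 196 ranked pairs; for a single reaction energy the median shift is 2.7 kcal/mol, two times the difference's 0.3 kcal/mol or more; the 0.6 kcal/mol reflects how the differences scatter, not how accurate either level is.

The rule holds exactly here: the difference is the same to the tenth at both settings; the ranking is the same both times: the difluoromethyl member lies lower at M06-2X/def2-TZVP and at ωB97M-V/def2-TZVP.

How often such an estimate holds was counted on some computed cases of the class; for further cases it may hold less often.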